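`CS[C:7](=[S:1])[O:6][C@@H:8]1C(=O)CCC[CH2:5]1>>CS[C:7]([SH:1])=[O:6].O=C1CCC[CH:5]=[CH:8]1`

`CS[C:7](=[S:1])[O:6][CH2:8][CH2:5]C(F)(F)F>>CS[C:7]([SH:1])=[O:6].FC(F)(F)[CH:5]=[CH2:8]`

Read from left to right, both reactions drawn here are of one class: each is a Chugaev elimination.

The single change between the two structures is the group on O6: the 2-oxocyclohexyl member carries a cyclohexanone ring there, joined through the carbon alpha to the ketone, and the 3,3,3-trifluoropropyl member carries an open three-carbon chain. The rest of the two reactants is the same: O6 is bonded to C7, and C7 bears the thione sulfur S1 and a methylsulfanyl group, which makes each molecule a xanthate ester. In both reactions S1-H5 forms, C5-H5 breaks and C8-O6 breaks. C5-C8 rises to a double bond, O6-C7 rises to a double bond, and C7-S1 drops to a single bond. The changed group contains the reacting atoms C8 and C5 themselves. In the 2-oxocyclohexyl member these are neighbouring ring carbons; the ketone carbonyl carbon stands next to C8, and three methylene carbons link that carbonyl carbon to C5. In the 3,3,3-trifluoropropyl member C8 is a methylene carbon, and the trifluoromethyl group stands on C5. Both reactions give the methyl ester of dithiocarbonic acid, with O6 as its carbonyl oxygen and the former H5 on S1. The second product is cyclohexenone for the 2-oxocyclohexyl member, with C8 next to the carbonyl carbon, and an ethene bearing the trifluoromethyl group on C5 for the 3,3,3-trifluoropropyl member.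

The two barriers have one kind of zero: the reactant at its lowest located minimum; the geometries come from the gas phase for both media; the barriers are told in electronic energy, all of them at B3LYP-D3(BJ)/def2-SVP; at 1.0 kcal/mol or less a gap counts as too close to call.

The barriers in the gas phase are 37.7 kcal/mol for the 2-oxocyclohexyl member and 41.1 kcal/mol for the 3,3,3-trifluoropropyl member; the gap is 3.4 kcal/mol, and the lower barrier is the 2-oxocyclohexyl member's.

The 2-oxocyclohexyl member comes to a barrier of 37.5 kcal/mol in a conductor-like polarizable continuum model of toluene, the 3,3,3-trifluoropropyl member to one of 41.0 kcal/mol; between the two lies a gap of 3.5 kcal/mol, the 2-oxocyclohexyl member being the lower.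

Going from the gas phase to the conductor-like model of toluene, the barrier of the 2-oxocyclohexyl member moves by -0.2 kcal/mol, that of the 3,3,3-trifluoropropyl member by -0.1 kcal/mol; the gap, the 3,3,3-trifluoropropyl member's barrier less the 2-oxocyclohexyl member's, goes from +3.4 kcal/mol to +3.5 kcal/mol: a move of 0.1 kcal/mol.

Taking the counted pairs of the class together, 75 pairs of 92 reactions, the sizes of the moves have these medians: 0.8 kcal/mol for a barrier, 0.3 kcal/mol for a gap; for eight of ten gaps the move is 0.6 kcal/mol or less; among the 56 pairs with a called gap in the gas phase the order is the same in the conductor-like model of toluene for 51, the other way round for none and too close to call for 5; this pair is one of those counted.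

As for a further pair of this class, what the gap is in the gas phase serves as the estimate in the conductor-like model of toluene, and 0.6 kcal/mol is what eight of ten keep within; a barrier by itself moves by 0.8 kcal/mol in the median, at least twice as far as a gap (0.3 kcal/mol); the 0.6 kcal/mol comes from the spread of the gaps' moves and holds nothing of the error of the continuum model.

Here the gap moves by 0.1 kcal/mol and so lies within the 0.6 kcal/mol that eight of ten keep; and the order stands: the lower barrier is the 2-oxocyclohexyl member's in the gas phase and in the conductor-like model of toluene.

How often such an estimate holds was counted on some computed cases of the class; for further cases it may hold less often.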